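`CO[C@H:3]1[CH:2]=[C:8](c2cccnc2)[C:4]1=O>>CO/[CH:3]=[CH:2]\[C:8](c1cccnc1)=[C:4]=O`

`CO[C@H:3]1[CH:2]=[C:8](C=O)[C:4]1=O>>CO/[CH:3]=[CH:2]\[C:8](C=O)=[C:4]=O`

The two reactions drawn here belong to one class: read from left to right, each is an electrocyclic ring opening of a cyclobutenone to a vinylketene.

The single change between the two structures is the group on C8: a 3-pyridyl ring in the 3-pyridyl member, a formyl group in the formyl member. The rest of the drawing is common to both. Each reactant is a four-membered carbocyclic ketone with one double bond in the ring. The ring runs through C3, C2, C8 and C4. C3 carries a methoxy group and a hydrogen, C2 carries a hydrogen, and C4 is the carbonyl carbon, bonded to C3 and to C8. In both members C4-C3 breaks, and no new bond forms. C8-C2 drops to a single bond, while C2-C3 and C4-C8 each rise to a double bond. The changed group is attached directly to C8, an end of C8-C2 and of C4-C8. C8 stands next to C4, one end of the breaking bond, and is itself no end of that bond. Each product is an open chain: the methoxy group sits on C3, C3 and C2 are joined by a double bond, and C4 carries double bonds to C8 and to its oxygen. C8 keeps its 3-pyridyl ring or formyl group.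

No lower barrier is named where the two lie within 1.0 kcal/mol; one set of geometries, from the gas phase, serves both media; the zero of both barriers is the reactant at its lowest located minimum; every barrier below is an electronic energy at B3LYP-D3(BJ)/def2-SVP. In the gas phase the barrier is 32.2 kcal/mol for the 3-pyridyl member and 28.5 kcal/mol for the formyl member; the formyl member's is the lower by 3.7 kcal/mol. In a conductor-like polarizable continuum model of toluene one finds a barrier of 32.4 kcal/mol for the 3-pyridyl member and of 28.6 kcal/mol for the formyl member, a gap of 3.8 kcal/mol with the formyl member as the lower. Set against the gas phase, the conductor-like model of toluene moves the 3-pyridyl member's barrier by +0.2 kcal/mol and the formyl member's by +0.1 kcal/mol; the gap between the two, counted as the formyl member's barrier less the 3-pyridyl member's, changes from -3.7 kcal/mol to -3.8 kcal/mol, by 0.1 kcal/mol. Over 350 counted pairs, made of 307 reactions of this class, the sizes of the moves have these medians: 0.8 kcal/mol for a barrier, 0.2 kcal/mol for a gap; for eight of ten gaps the move is 0.4 kcal/mol or less; 237 of the pairs have a gap that is called in the gas phase: in the conductor-like model of toluene the order is kept in 224 of these, turned round in none and too close to call in 13; this pair is one of those counted. When a further pair of the class is taken up, the estimate of the gap in the conductor-like model of toluene is the gap in the gas phase, to within 0.4 kcal/mol in eight cases of ten; a barrier by itself moves by 0.8 kcal/mol in the median, at least twice as far as a gap (0.2 kcal/mol); how true the continuum model is lies outside these numbers. Here the gap moves by 0.1 kcal/mol and so lies within the 0.4 kcal/mol that eight of ten keep; the order of the two holds, with the formyl member the lower in the gas phase as in the conductor-like model of toluene.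

How often such an estimate holds was counted on some computed cases of the class; for further cases it may hold less often.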